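`COC[S@@:1](=O)[O:3][C:4](C)(C)[C:2]#[CH:9]`

The left-hand structure is built around S1. This sulfur carries a methoxymethyl group, a doubly bonded oxygen and the singly bonded oxygen O3. From O3 the chain runs on to C4, a carbon that bears two methyl groups and is joined to C2. C2 is triply bonded to C9, the terminal carbon, which holds one hydrogen.

The step as drawn is `COC[S@@:1](=O)[O:3][C:4](C)(C)[C:2]#[CH:9]>>COC[S@:1](=O)([CH:9]=[C:2]=[C:4](C)C)=[O:3]`. On the right, S1 holds two doubly bonded oxygens, the methoxymethyl group and C9, and C4 keeps its two methyl groups.

One bond forms and one breaks. C9-S1 forms, a new bond from the terminal carbon to the sulfur. C4-O3 breaks, which parts the oxygen O3 from the carbon with the two methyl groups. C2-C4, single on the left, rises to a double bond. O3-S1 rises to a double bond as well. C9-C2 is drawn triple on the left and double on the right. At the transition state the reacting atoms form a ring of five atoms: S1, O3, C4, C2 and C9.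

The step drawn here, read from left to right, is a [2,3] rearrangement of a propargyl sulfinate to an allenyl sulfone.

The path is traced through C9-S1 and C4-O3, each by its length and its bond order. By bond order is meant the Wiberg bond order in the IAO basis. The setting, unless another is named: electronic energy, B3LYP-D3(BJ)/def2-SVP, the gas phase; a barrier is measured from the minimum at the reactant end of the path. Take C9-S1 and C4-O3: the point at 3% of the stretch of the path in which the bonds change has an electronic energy at B3LYP-D3(BJ)/def2-SVP in the gas phase of 16.7 kcal/mol above the minimum at the reactant end of the path, with 2.66 Å for C9-S1 (bond order 0.05), 1.52 Å for C4-O3 (0.84).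

Where on the path does the transition state lie? The transition state is reached at 39% of the stretch of the path in which the bonds change.

How high does it stand? The calculation arrives at a barrier of 29.3 kcal/mol in electronic energy above the minimum at the reactant end of the path at B3LYP-D3(BJ)/def2-SVP in the gas phase. Beside it stands a barrier of 30.5 kcal/mol in electronic energy above the minimum at the reactant end of the path at ωB97M-V/def2-TZVP//B3LYP-D3(BJ)/def2-SVP in the gas phase.

How far have the bonds changed at that saddle point, on the scale from early to late? At the transition state the two forming and breaking bonds stand, on average, at 46% of their change in bond order; under 40% counts as early and over 60% as late, so it is central; the per cent of the stretch measures something else, the place on the way.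

Do C9-S1 and C4-O3 change together, or one after the other? Along the path C9-S1 lags behind C4-O3. Along the path the bonds change in one stage. For the two bonds in turn, C4-O3 has made half of its change by 34% of the stretch of the path in which the bonds change, and C9-S1 has made half of its change by 53% of that stretch.

Take C9-S1 and C4-O3 once more: the point at 98% of the stretch of the path in which the bonds change has an electronic energy at B3LYP-D3(BJ)/def2-SVP in the gas phase of 12.8 kcal/mol above the minimum at the reactant end of the path, with 1.88 Å for C9-S1 (bond order 0.70), 2.45 Å for C4-O3 (0.04). The point at 98% of that stretch is not the path's end: its energy stands 15.1 kcal/mol above the minimum at the product end of the path. The step has a reaction energy in electronic energy between the minima at the two ends of the path at B3LYP-D3(BJ)/def2-SVP in the gas phase that comes to -2.3 kcal/mol. Oxidised sulfur needs a larger basis than def2-SVP. On the same geometries the more reliable ωB97M-V/def2-TZVP gives this step a reaction energy of -13.9 kcal/mol.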